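`CCC(C)(C)[C:4]#[CH:1].C[S:7][OH:8]>>CCC(C)(C)[C:4](=[CH2:1])[S@:7](C)=[O:8]`

`CC(C)(c1ccc(Br)cc1)[C:4]#[CH:1].C[S:7][OH:8]>>CC(C)(c1ccc(Br)cc1)[C:4](=[CH2:1])[S@:7](C)=[O:8]`

As drawn, from left to right, either reaction is a syn addition of a sulfenic acid to an alkyne over five centres, giving the vinyl sulfoxide.

The ethyl member and the 4-bromophenyl member share one partner and one reacting core. The partner is a sulfenic acid whose sulfur, S7, carries a methyl group and a hydroxyl group made up of O8 and H8. The alkyne in each member is terminal: C1 bears a hydrogen and is triple-bonded to C4, and C4 is attached to a quaternary carbon that also carries two methyl groups. In both reactions two bonds form and one breaks: H8 passes from oxygen to carbon, so C1-H8 forms and O8-H8 breaks, and C4-S7 forms between sulfur and the internal alkyne carbon. C1-C4 is drawn as a triple bond on the left and as a double bond on the right. Sulfur keeps its methyl group and its oxygen, to which it is drawn with a double bond in the product.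

The one group that is changed stands on the quaternary carbon: an ethyl group in the ethyl member, and in the 4-bromophenyl member a benzene ring with bromine para to the point of attachment. This group sits on no reacting atom and next to none, since the quaternary carbon lies between it and C4, and none of its bonds forms or breaks. Each product is a vinyl sulfoxide: C1 is a terminal methylene carbon, and C4 carries S7 and the quaternary carbon.

Gaps of 1.0 kcal/mol or less are left uncalled; no structure is optimised anew for either level: the geometries are those of B3LYP-D3(BJ)/def2-SVP; both members' barriers are counted from the separated molecules; every barrier below is an electronic energy in the gas phase. At B3LYP-D3(BJ)/def2-SVP, the ethyl member has a barrier of 6.5 kcal/mol and the 4-bromophenyl member one of 3.8 kcal/mol; between the two lies a gap of 2.7 kcal/mol, the 4-bromophenyl member being the lower. The ethyl member's barrier stands at 13.0 kcal/mol and the 4-bromophenyl member's at 10.0 kcal/mol at ωB97M-V/def2-TZVP, a gap of 3.0 kcal/mol with the 4-bromophenyl member as the lower. From B3LYP-D3(BJ)/def2-SVP to ωB97M-V/def2-TZVP the ethyl member's barrier moves by +6.5 kcal/mol and the 4-bromophenyl member's by +6.2 kcal/mol; the gap between the two, counted as the 4-bromophenyl member's barrier less the ethyl member's, changes from -2.7 kcal/mol to -3.0 kcal/mol, by 0.3 kcal/mol. With 212 pairs of 169 reactions of this class counted, a barrier's move has a median size of 6.2 kcal/mol, a gap's move one of 0.3 kcal/mol, and eight of ten gaps move by no more than 0.6 kcal/mol; where the gap is called at B3LYP-D3(BJ)/def2-SVP, in 99 pairs, the order holds at ωB97M-V/def2-TZVP in 91, turns in none and is too close to call in 8; this pair is among those counted. With a further pair of the class in view, what the gap is at B3LYP-D3(BJ)/def2-SVP serves as the estimate at ωB97M-V/def2-TZVP, and 0.6 kcal/mol is what eight of ten keep within; against a gap's 0.3 kcal/mol, a barrier's own median move is 6.2 kcal/mol: twice as much or more; none of these numbers says how accurate either level is. With 0.3 kcal/mol, the move of this pair's gap lies within the 0.6 kcal/mol that eight of ten keep; the 4-bromophenyl member has the lower barrier at B3LYP-D3(BJ)/def2-SVP and at ωB97M-V/def2-TZVP alike: the order holds.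

How often such an estimate holds was counted on some computed cases of the class; for further cases it may hold less often.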